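Which bonds have to be made and which have to change in `c1cc([C:2]#[N+:5][S-:8])ccc1C1CC1.Br[C:1]#[CH:7]>>Br[c:1]1[s:8][n:5][c:2](-c2ccc(C3CC3)cc2)[cH:7]1`? The step drawn here, read from left to right, is a 1,3-dipolar cycloaddition of a nitrile sulfide to an alkyne.

Two bonds form, C2-C7 and S8-C1, and each of them joins an atom of one starting molecule to an atom of the other. The left side has a triple bond at C2-N5 and another at C7-C1, and the right side has a bond of the new ring at each of these two places.

On the left stands the nitrile sulfide `[S-:8][N+:5]#[C:2]c1ccc(C2CC2)cc1`, an open chain of three reacting atoms, C2, N5 and S8. Its drawing puts the formal plus charge on N5 and the formal minus charge on S8. The second molecule, `[CH:7]#[C:1]Br`, is bromoacetylene, the alkyne of the class, and it brings the two carbons C1 and C7.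

On the right stands a single molecule, `Br[c:1]1[cH:7][c:2](-c2ccc(C3CC3)cc2)[n:5][s:8]1`, an isothiazole with a five-membered ring made of S8, N5, C2, C7 and C1. The drawing of this product carries no formal charges. The new S8-C1 bond ties the sulfur to the carbon that bears the bromine. The new C2-C7 bond ties the carbon that bears the aryl group, a benzene ring with a cyclopropyl group in the para position, to the alkyne carbon that bears the hydrogen.

A reaction energy here is the product side's energy less the reactant side's, taken between the separate, relaxed molecules of the two sides; in this class two molecules become one; the level is B3LYP-D3(BJ)/def2-SVP in the gas phase, for geometries and harmonic frequencies too. A correction of +3.8 kcal/mol leads from this step's reaction energy of -83.5 kcal/mol in electronic energy to -79.7 kcal/mol with zero-point energy. Zero-point energy is what vibrations hold even at absolute zero; two molecules end as one, so free motion has turned into further vibrations, and the product side holds more zero-point energy. For the 22,029 computed steps of whatever class in which two molecules become one, the largest with 28 non-hydrogen atoms, +4.5 kcal/mol is the median correction, and from +3.4 kcal/mol to +5.6 kcal/mol lie four in five; for a step whose class is not counted, that gives: electronic reaction energy plus 4.5 kcal/mol, margin 1.1 kcal/mol. That count is mostly of cycloadditions, though, and a whole class of any kind can lie outside its margin. Counting this class alone, 396 steps give a median correction of +4.1 kcal/mol, four in five between +3.6 kcal/mol and +4.8 kcal/mol; this step lies inside that range. The finer rule puts the reaction energy with zero-point energy of a further step of the class at its electronic reaction energy plus 4.1 kcal/mol, margin 0.7 kcal/mol, as far as that range reaches from the median; the two margins come from how far the corrections scatter; the error of the level itself is in neither. For this step the coarser estimate is -79.0 kcal/mol, the computed value -79.7 kcal/mol: 0.7 kcal/mol away, inside the coarser rule's margin of 1.1 kcal/mol. The class's rule on this step: -83.5 kcal/mol plus 4.1 kcal/mol gives -79.4 kcal/mol, 0.3 kcal/mol from the computed -79.7 kcal/mol, inside the class's margin of 0.7 kcal/mol; on this step the class's rule is the closer of the two.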